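The bonds to be made and broken are read off `CCO[c:5]1nc[cH:4][n:3][n:6]1.Fc1ccccc1[C:7]#[CH:9]>>CCO[c:5]1nc[cH:4][cH:9][c:7]1-c1ccccc1F.[N:3]#[N:6]`: C5-C7 and C4-C9 form, while C5-N6 and N3-C4 break. In the ethoxy-bearing ring of the first reactant, C5 carries the ethoxy group and sits next to N6, while C4 sits next to N3. The alkyne brings C7, which carries the fluorophenyl group, and C9, which carries a hydrogen. N3 and N6 stay bonded to each other and leave as dinitrogen. C7 and C9 bridge C5 and C4, so a new ring closes in which a single nitrogen remains, and the ethoxy and fluorophenyl groups end up on neighbouring carbons. As drawn, from left to right, this step is a Diels-Alder reaction of a triazine or pyridazine with an alkyne in which dinitrogen leaves in the same kinetic step. From the saddle point the path followed at this level leads down to the aromatic ring and dinitrogen and passes the bicyclic adduct's geometry without stopping at a minimum.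

Several questions stay open. How high is the saddle point on this path? What number does that height take in each kind of energy, and what number at each level on the same structures? Where does the path end in energy? The level is ωB97M-V/def2-TZVP//B3LYP-D3(BJ)/def2-SVP in the gas phase, the energies are given in electronic energy and a barrier is counted from the separated molecules, unless something else is named. The calculation gives a barrier that comes to 23.8 kcal/mol above the separated molecules, in electronic energy at ωB97M-V/def2-TZVP//B3LYP-D3(BJ)/def2-SVP in the gas phase. Zero-point energy comes next, and the saddle point then shows a barrier that comes to 24.3 kcal/mol above the separated molecules, in electronic energy with zero-point energy at ωB97M-V/def2-TZVP//B3LYP-D3(BJ)/def2-SVP in the gas phase. Enthalpy follows, with a barrier that comes to 24.0 kcal/mol above the separated molecules, in enthalpy at ωB97M-V/def2-TZVP//B3LYP-D3(BJ)/def2-SVP in the gas phase. Free energy is the next kind, and its harmonic treatment gives a barrier that comes to 37.9 kcal/mol above the separated molecules, in free energy (harmonic, 1 atm) at ωB97M-V/def2-TZVP//B3LYP-D3(BJ)/def2-SVP in the gas phase. A second treatment of the low modes gives a barrier that comes to 38.8 kcal/mol above the separated molecules, in free energy (low modes after Grimme, 1 atm) at ωB97M-V/def2-TZVP//B3LYP-D3(BJ)/def2-SVP in the gas phase. The standard state names the reference pressure or concentration at which every species counts as present when a free energy is quoted, and for dissolved species that reference is a concentration. The harmonic treatment on that footing gives a barrier that comes to 36.0 kcal/mol above the separated molecules, in free energy (harmonic, 1 M) at ωB97M-V/def2-TZVP//B3LYP-D3(BJ)/def2-SVP in the gas phase. The low-mode treatment on that footing gives a barrier that comes to 36.9 kcal/mol above the separated molecules, in free energy (low modes after Grimme, 1 M) at ωB97M-V/def2-TZVP//B3LYP-D3(BJ)/def2-SVP in the gas phase. Stated as a shift, the barrier, counted from the separated molecules, rises by 13.1 kcal/mol when free energy (low modes after Grimme, 1 M) takes the place of electronic energy at B3LYP-D3(BJ)/def2-SVP in the gas phase.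

The last variable is the level, with the geometries held fixed. Level after level on the same structures (the saddle point and the minima on both sides, from B3LYP-D3(BJ)/def2-SVP), the barrier in electronic energy above the separated molecules in the gas phase reads 17.6 kcal/mol at B3LYP-D3(BJ)/def2-SVP, 21.8 kcal/mol at B3LYP-D3(BJ)/def2-TZVP, 20.4 kcal/mol at M06-2X/6-31G(d), 25.3 kcal/mol at ωB97X-D/def2-TZVP and 23.8 kcal/mol at ωB97M-V/def2-TZVP. Read as shifts, with B3LYP-D3(BJ)/def2-SVP as the reference, B3LYP-D3(BJ)/def2-TZVP//B3LYP-D3(BJ)/def2-SVP gives a barrier, counted from the separated molecules, that is 4.2 kcal/mol higher, in electronic energy in the gas phase. In the same way, with B3LYP-D3(BJ)/def2-SVP as the reference, M06-2X/6-31G(d)//B3LYP-D3(BJ)/def2-SVP gives a barrier, counted from the separated molecules, that is 2.8 kcal/mol higher, in electronic energy in the gas phase. Likewise, with B3LYP-D3(BJ)/def2-SVP as the reference, ωB97X-D/def2-TZVP//B3LYP-D3(BJ)/def2-SVP gives a barrier, counted from the separated molecules, that is 7.7 kcal/mol higher, in electronic energy in the gas phase.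

The path has a -91.9 kcal/mol reaction energy between the minima at the two ends of the path, in electronic energy at B3LYP-D3(BJ)/def2-SVP in the gas phase. The step shows a -95.9 kcal/mol reaction energy between the minima at the two ends of the path, in electronic energy at ωB97M-V/def2-TZVP//B3LYP-D3(BJ)/def2-SVP in the gas phase.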